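Take nothing on trust, and begin with what can be checked by eye. The reaction as drawn is `O=C1CC[N+:3](=[CH2:5])[N-:6]1.COC(=O)C[C:4]#[C:2]C>>COC(=O)C[C:4]1=[C:2](C)[CH2:5][N:3]2CCC(=O)[N:6]21`. As drawn, from left to right, this step is a 1,3-dipolar cycloaddition of an azomethine imine to an alkyne.

Begin at the reactant end of the path, where every bond stands as drawn on the left. One molecule, `[CH2:5]=[N+:3]1CCC(=O)[N-:6]1`, is built on a five-membered ring that holds two adjacent nitrogens and a carbonyl group. In this ring N3 carries the positive charge and a double bond to the methylene carbon C5, which stands outside the ring. Its neighbour N6 carries the negative charge and is also bonded to the carbonyl carbon. The other molecule, `C[C:2]#[C:4]CC(=O)OC`, is an open chain with the triple bond C2-C4. C2 bears a methyl group, and C4 bears a methylene group that leads on to the ester group. At this end C5 and C2 share no bond, and N6 and C4 share none.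

Now the right-hand side, checked atom by atom. C5-C2 forms, and N6-C4 forms. C5-N3 drops to a single bond, and C2-C4 is drawn as a double bond on this side. The methyl group stays on C2, and the side chain with the ester group stays on C4. The product as drawn holds two fused five-membered rings and carries no formal charges.

Heights and places on the path lie outside what a drawing can show, and those have to come from the calculation. Unless something else is named, an energy here is an electronic energy at B3LYP-D3(BJ)/def2-SVP in the gas phase and a barrier is counted from the complex of the two partners. For the bonds, by bond order is meant the Wiberg bond order in the IAO basis, by charge the IAO charge.

Where does the transition state lie? The transition state is reached at 34% of the stretch of the path in which the bonds change. At that place, what separates C5 from C2, and N6 from C4? At 34% of the stretch of the path in which the bonds change, the electronic energy at B3LYP-D3(BJ)/def2-SVP in the gas phase is 16.2 kcal/mol above the complex of the two partners, with C5-C2 at 2.11 Å (bond order 0.38), N6-C4 at 2.36 Å (0.23). How high is that barrier? The calculation has a 16.2 kcal/mol barrier in electronic energy above the complex of the two partners at B3LYP-D3(BJ)/def2-SVP in the gas phase, and right beside it stands an 18.6 kcal/mol barrier in electronic energy above the complex of the two partners at ωB97M-V/def2-TZVP//B3LYP-D3(BJ)/def2-SVP in the gas phase. Is this transition state early or late? Early or late is judged here by the bond orders: on average the two forming bonds have come 30% of their way at the transition state (early under 40%, late over 60%), which makes it early; the place on the way, in per cent of the stretch, is a second measure. The path has a single stage.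

What remains of those two gaps at the next place worth checking, for C5-C2 and N6-C4? At 98% of the stretch of the path in which the bonds change, the electronic energy at B3LYP-D3(BJ)/def2-SVP in the gas phase is 31.3 kcal/mol below the complex of the two partners, with C5-C2 at 1.53 Å (bond order 0.98), N6-C4 at 1.52 Å (0.97). The path goes on beyond the point at 98% of that stretch: the energy there is still 15.8 kcal/mol above the minimum at the product end of the path. The whole step comes out with a reaction energy of -47.1 kcal/mol in electronic energy between the minima at the two ends of the path at B3LYP-D3(BJ)/def2-SVP in the gas phase.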